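`C/[CH:6]=[N+:8](/C)[O-:3].FC(F)[C:2]#[CH:5]>>C[C@@H:6]1[N:8](C)[O:3][C:2](C(F)F)=[CH:5]1`

`C=C/[CH:6]=[N+:8](/C)[O-:3].FC(F)[C:2]#[CH:5]>>C=C[C@@H:6]1[N:8](C)[O:3][C:2](C(F)F)=[CH:5]1`

Each of the two reactions drawn here, read from left to right, is a 1,3-dipolar cycloaddition of a nitrone to an alkyne.

The two structures differ at one place: the group on C6 of the nitrone is a methyl group in the methyl member and a vinyl group in the vinyl member. That group is bonded directly to C6, an atom that gains a bond in the cycloaddition. Everything else in the drawings is common to both reactions. In each nitrone, C6 carries a hydrogen and is double-bonded to N8; N8 bears a methyl group and a formal positive charge, and is singly bonded to O3, which bears a formal negative charge. The partner in both is a terminal alkyne: C5 carries a hydrogen, and C2 carries a difluoromethyl group. Two bonds form, C6-C5 and O3-C2. No bond breaks as drawn. C6-N8 drops to a single bond, and the triple bond C5-C2 is a double bond in the product. Each product is a neutral five-membered ring running C6, N8, O3, C2, C5, with its double bond between C2 and C5. C6 is now a stereocentre, holding the hydrogen and the methyl or vinyl group; the vinyl member's product keeps the carbon-carbon double bond of that group outside the ring.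

Every barrier below is an electronic energy at B3LYP-D3(BJ)/def2-SVP; each structure is the one optimised in the gas phase, and the solvent model is laid on it by a single point; gaps of 1.0 kcal/mol or less are left uncalled; a barrier means, for both members, the height above the separated molecules. In the gas phase one finds a barrier of 5.1 kcal/mol for the methyl member and of 7.1 kcal/mol for the vinyl member, a gap of 2.0 kcal/mol with the methyl member as the lower. In a conductor-like polarizable continuum model of toluene the calculation gives 7.2 kcal/mol for the methyl member and 9.2 kcal/mol for the vinyl member: the methyl member has the lower one, by 2.0 kcal/mol. Set against the gas phase, the conductor-like model of toluene moves the methyl member's barrier by +2.1 kcal/mol and the vinyl member's by +2.1 kcal/mol: taken as the vinyl member's barrier less the methyl member's, the gap is +2.0 kcal/mol before the change and after, no move to the tenth. Across 266 counted pairs of 274 reactions in this class, by size, the median move is 2.2 kcal/mol for a barrier and 0.2 kcal/mol for a gap, and eight gaps of ten move by 0.4 kcal/mol or less; counted over the 183 pairs whose gap is called in the gas phase: the same order in the conductor-like model of toluene in 173, the other order in none, too close to call in 10; the count holds this pair too. As for a further pair of this class, what the gap is in the gas phase serves as the estimate in the conductor-like model of toluene, and 0.4 kcal/mol is what eight of ten keep within; a barrier by itself moves by 2.2 kcal/mol in the median, at least twice as far as a gap (0.2 kcal/mol); none of these numbers says how accurate the continuum model is. This pair's own move of the gap, 0.0 kcal/mol, lies within the 0.4 kcal/mol of eight in ten; the methyl member has the lower barrier in the gas phase and in the conductor-like model of toluene alike: the order holds.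

How often such an estimate holds was counted on some computed cases of the class; for further cases it may hold less often.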